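Which bonds change in the step `CC(=O)N(C)C[C@@:6]1([N:8](C)C)[N:4]=[N:3]1>>CC(=O)N(C)C[C:6][N:8](C)C.[N:4]#[N:3]`, how high is its barrier in two kinds of calculation, and what allowance does that leave on a next step of its class?

The reacting carbon C6 of `CC(=O)N(C)C[C@@:6]1([N:8](C)C)[N:4]=[N:3]1` carries a dimethylamino group through N8 and a methylene group whose other bond runs to an amide nitrogen; that amide nitrogen also bears a methyl group and an acetyl group. As drawn, from left to right, this step is a loss of dinitrogen from a diazirine to a carbene.

The reactant holds a three-membered ring of C6, N4 and N3, with N4 and N3 joined by a double bond. C6 has four neighbours and no hydrogen: N4, N3, N8 and the methylene carbon. N4 and N3 bear no substituent beyond their ring bonds. N8 bears two methyl groups besides its bond to C6. One methylene group separates the amide nitrogen from C6. No atom in the reactant carries a formal charge, and none does in either product.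

C6-N4 breaks and C6-N3 breaks. No bond forms as drawn. N4-N3 rises to a triple bond. C6-N8 is drawn as a single bond on both sides. One molecule of reactant gives two molecules of product. The two nitrogen atoms of the ring leave as `[N:4]#[N:3]`, and in `CC(=O)N(C)C[C:6][N:8](C)C` C6 bears just two neighbours, N8 and the methylene carbon. The carbonyl group of the amide, its methyl group and its link to the methylene carbon are drawn alike on both sides.

Barriers from the reactant at its lowest located minimum, in electronic energy, in the gas phase, on geometries optimised at B3LYP-D3(BJ)/def2-SVP. Between B3LYP-D3(BJ)/def2-SVP and ωB97M-V/def2-TZVP this step's barrier moves by +2.9 kcal/mol: from 16.0 kcal/mol to 18.9 kcal/mol. Over 56 steps of the class, computed alike, that change has a median of +1.3 kcal/mol; its middle eight tenths run from -0.2 kcal/mol to +2.7 kcal/mol: this step lies over the upper end of that span. The barrier at B3LYP-D3(BJ)/def2-SVP with the class's median added came within 1.5 kcal/mol of the barrier at ωB97M-V/def2-TZVP in eight of ten or more of these steps: allow for as much on a next step of the class. On this step itself 16.0 kcal/mol with the median added gives 17.3 kcal/mol, 1.6 kcal/mol from the 18.9 kcal/mol at ωB97M-V/def2-TZVP: outside that allowance; without the median added the miss is 2.9 kcal/mol; this step is itself among the 56 steps counted.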